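Note to self, before the details blur: how high a climb separates the two sides of `F[Si:9](F)(F)[CH2:4]/[CH:8]=[CH:1]/c1ccoc1>>F[Si:9](F)(F)[C@H:1](c1ccoc1)[CH:8]=[CH2:4]`?

As drawn, from left to right, this step is a 1,3-silyl shift of an allylsilane.

Start with the left side. Si9 carries three fluorines and is bonded to C4, a methylene end. C4 is joined to C8, and C8 is double-bonded to C1. C1 bears one hydrogen and a furan ring, a five-membered ring with one oxygen. On the right side, C1 holds Si9, the ring and its hydrogen, and C4 is the terminal carbon of a new double bond. So Si9-C1 forms and Si9-C4 breaks in the same step. C4-C8 rises to a double bond, and C8-C1 drops to a single bond. Silicon has to get from one end of this three-carbon unit to the other, with C8 between the two ends.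

Open items for the saddle point. How far is Si9 from each end carbon? How far has each silicon-carbon bond come? Where does the transition state lie between the two ends of the path? Do the charges on silicon and the end carbons shift on the way?

In the calculation, the path runs in one stage. The starting structure has an Si9-C4 distance of 1.85 Å at the reactant end of the path. The saddle point shows 2.18 Å for Si9-C1 and 2.22 Å for Si9-C4 at the transition state. At the other end stands an Si9-C1 distance of 1.86 Å at the product end of the path.

A note on definitions: charges are IAO charges and bond orders are Wiberg bond orders in the IAO basis, at B3LYP-D3(BJ)/def2-SVP. The two silicon-carbon bonds have a bond order of 0.34 for Si9-C1 at the transition state and a bond order of 0.31 for Si9-C4. Along the carbon chain, the optimised structure has a bond order of 1.30 for C4-C8 and a bond order of 1.22 for C8-C1.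

Which silicon-carbon bond has come further? Si9-C1 has covered 40% of the way to its product bond order, and Si9-C4 has covered 65% of the way to its product bond order. At the transition state, Si9-C1 is less advanced than Si9-C4. On average the two forming and breaking bonds stand at 53% of their change in bond order at the transition state. The computed structure also has a synchronicity of 0.76 at the transition state. The transition state is central.

Now the charges, each beside its starting value. Silicon shows a charge of 1.77 e on Si9 at the reactant end of the path, next to a charge of 1.77 e on Si9 at the transition state. The methylene end has a charge of -0.58 e on C4 at the reactant end of the path, against a charge of -0.45 e on C4 at the transition state. The ring-bearing end has a charge of -0.14 e on C1 at the reactant end of the path, against a charge of -0.30 e on C1 at the transition state.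

Back to the opening question, and the height of the climb. For the energies, here the level is ωB97M-V/def2-TZVP//B3LYP-D3(BJ)/def2-SVP in the gas phase, energies are told in electronic energy and a barrier is measured from the minimum at the reactant end of the path, save where something else is named. The calculation gives a barrier of 48.3 kcal/mol in electronic energy above the minimum at the reactant end of the path at ωB97M-V/def2-TZVP//B3LYP-D3(BJ)/def2-SVP in the gas phase. The step closes with a reaction energy of 6.0 kcal/mol in electronic energy between the minima at the two ends of the path at ωB97M-V/def2-TZVP//B3LYP-D3(BJ)/def2-SVP in the gas phase.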